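`COC(OC)/[N:4]=[CH:7]/[CH:9]=[C:2](/C)[CH3:1]`

Student: How does H1 get from C1 to N4 in this molecule, and how high is the climb?

Tutor: Let us read the drawing slowly, and begin with the reaction itself: `COC(OC)/[N:4]=[CH:7]/[CH:9]=[C:2](/C)[CH3:1]>>COC(OC)[NH:4]/[CH:7]=[CH:9]\[C:2](C)=[CH2:1]`. N4 carries a carbon that bears two methoxy groups, and N4 is double-bonded to C7. C7 is joined to C9, and C9 is double-bonded to C2. C2 carries two methyl groups, and one of them, C1, holds H1. Comparing the two sides, H1-C1 breaks and H1-N4 forms. C1-C2 and C9-C7 each rise to a double bond, while C2-C9 and C7-N4 each drop to a single bond.

The step drawn here, read from left to right, is a [1,5] sigmatropic shift of hydrogen from a methyl group, cis to the imine carbon and facing the lone pair of nitrogen, to the nitrogen of a 1-azadiene, giving a dienamine.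

Before any calculation, what would one guess from these structures? The forecaster pictured H1 shared between C1 and N4 at the saddle point. It expected the two bonds to H1 to change together and the path to run in one stage, with no intermediate. The two ends were expected to lie close in energy, so the transition state should sit near the middle of the path. The forecaster thought the nitrogen would make the transfer easier than in the all-carbon case, and it reasoned that the cyclic passage would still cost energy.

Now to the calculation: here the level is B3LYP-D3(BJ)/def2-SVP in the gas phase, energies are told in electronic energy and a barrier is measured from the minimum at the reactant end of the path, save where something else is named. Charges are IAO charges and bond orders are Wiberg bond orders in the IAO basis. Keep your eye on H1 from here on.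

What shape does the path take? The blind forecast that the path would run in one stage holds: the path runs in one stage.

Where does the transition state lie? 44% of the stretch of the path in which the bonds change lies before the transition state. As for the place of the saddle point, the blind forecast that the transition state would be central holds: early or late is judged here by the bond orders: on average the two forming and breaking bonds have come 52% of their way at the transition state (early under 40%, late over 60%), which makes it central; the place on the way, in per cent of the stretch, is a second measure.

Do H1-C1 and H1-N4 change together along the path? H1-C1 has made half of its change by 42% of the stretch of the path in which the bonds change, and H1-N4 has made half of its change by 44% of that stretch. The blind forecast that the two bonds would change together along the path is left without a verdict here.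

How high is that transition state? The calculation gives a barrier that comes to 28.8 kcal/mol in electronic energy above the minimum at the reactant end of the path at ωB97M-V/def2-TZVP//B3LYP-D3(BJ)/def2-SVP in the gas phase. Beside it stands a barrier that comes to 25.1 kcal/mol in electronic energy above the minimum at the reactant end of the path at B3LYP-D3(BJ)/def2-SVP in the gas phase. On the height of the climb, the blind forecast of 32.0 kcal/mol for the barrier in electronic energy above the minimum at the reactant end of the path at B3LYP-D3(BJ)/def2-SVP in the gas phase came out 6.9 kcal/mol too high.

Now watch H1 between C1 and N4: once 53% of the stretch of the path in which the bonds change lies behind, the electronic energy at B3LYP-D3(BJ)/def2-SVP in the gas phase has come to 22.5 kcal/mol above the minimum at the reactant end of the path; H1-N4 measures 1.17 Å (bond order 0.62), H1-C1 measures 1.55 Å (0.26). Then take H1-C1 and H1-N4 again: once 97% of that stretch lies behind, the energy has come to 9.7 kcal/mol; H1-N4 measures 1.03 Å (bond order 0.82), H1-C1 measures 1.94 Å (0.05).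

The path goes on beyond the point at 97% of that stretch: the energy there is still 8.9 kcal/mol above the minimum at the product end of the path. The step carries a 0.8 kcal/mol reaction energy in electronic energy between the minima at the two ends of the path at B3LYP-D3(BJ)/def2-SVP in the gas phase.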